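`CO[c:3]1[cH:1][cH:5]c(=O)o[cH:7]1.CO[C:6]#[CH:2]`

What changes in this reaction when the methoxy group on C6 of the alkyne is replaced by a 2-thienyl group?

That one group is the whole difference, so let us take it slowly. Both members start from the same ring, `COc1ccc(=O)oc1`. The methoxy member brings the alkyne `C#COC`, and the 2-thienyl member brings the alkyne `C#Cc1cccs1`. With labels on the reacting atoms, the two reactions read `CO[c:3]1[cH:1][cH:5]c(=O)o[cH:7]1.CO[C:6]#[CH:2]>>CO[C:3]1=[CH:1][C@H:5]2C(=O)O[C@@H:7]1[C:6](OC)=[CH:2]2` and `CO[c:3]1[cH:1][cH:5]c(=O)o[cH:7]1.c1csc([C:6]#[CH:2])c1>>CO[C:3]1=[CH:1][C@H:5]2C(=O)O[C@@H:7]1[C:6](c1cccs1)=[CH:2]2`. Follow the atoms in the drawing: two bonds form, C5-C2 and C7-C6, a new ring closes, C2-C6 drops from a triple to a double bond, C1-C5 and C3-C7 drop to single bonds, and C1-C3 rises to a double bond. The varied group sits directly on C6, an atom that gains a bond, and C2, its alkyne neighbour, gains the other one.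

That leaves several open questions. How high is the barrier in each member? How long are C7-C6 and C5-C2 at each transition state? What charge sits on the reacting atoms, and where does the step end?

Start with the energies, where barriers are counted from the separated molecules; unless something else is named they are given in electronic energy, in the gas phase, at ωB97M-V/def2-TZVP//B3LYP-D3(BJ)/def2-SVP. For this pair, going from the methoxy member to the 2-thienyl member raises the barrier in electronic energy above the separated molecules at ωB97M-V/def2-TZVP//B3LYP-D3(BJ)/def2-SVP in the gas phase by 2.4 kcal/mol, from 20.1 kcal/mol to 22.5 kcal/mol.

Now the transition states. Here by bond order is meant the Wiberg bond order in the IAO basis, by charge the IAO charge, at B3LYP-D3(BJ)/def2-SVP. The group stands on C6. The bond to open with, then, is C7-C6, the one that ends on that atom. The calculation finds that C7-C6 at the transition state of the methoxy member, 2.06 Å, is shorter than that bond at the transition state of the 2-thienyl member, 2.30 Å. Now take C5-C2, which ends on the alkyne carbon bearing hydrogen: C5-C2 at the transition state of the methoxy member, 2.51 Å, is longer than that bond at the transition state of the 2-thienyl member, 2.21 Å.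

Next, look inside each member. In the methoxy member, C5-C2 at the transition state of the methoxy member, 2.51 Å, is longer than C7-C6, 2.06 Å, and C7-C6 is further along than C5-C2 at the transition state of the methoxy member. In the 2-thienyl member, C5-C2 at the transition state of the 2-thienyl member, 2.21 Å, is shorter than C7-C6, 2.30 Å, and at the transition state of the 2-thienyl member, C5-C2 and C7-C6 are about equally far along. As for the place on the path, the transition state is early in both members.

What about the charges? On the atom that carries the group, the charge on C6 at the transition state of the methoxy member, 0.14 e, is more positive than that at the transition state of the 2-thienyl member, -0.05 e. On its alkyne neighbour, the charge on C2 at the transition state of the methoxy member, -0.32 e, is more negative than that at the transition state of the 2-thienyl member, -0.20 e. On the ring side, the charge on C7 at the transition state of the methoxy member, 0.03 e, is more negative than that at the transition state of the 2-thienyl member, 0.07 e, and the charge on C5 at the transition state of the methoxy member, -0.17 e, and that at the transition state of the 2-thienyl member, -0.17 e, are about the same.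

Where does the step end? For the finished products, the reaction energy in electronic energy between the separate, relaxed molecules of the two sides at ωB97M-V/def2-TZVP//B3LYP-D3(BJ)/def2-SVP in the gas phase for the 2-thienyl member, -45.7 kcal/mol, is higher than that for the methoxy member, -55.2 kcal/mol.

A second pair of barriers belongs here as well: the barrier in electronic energy above the separated molecules at B3LYP-D3(BJ)/def2-SVP in the gas phase for the 2-thienyl member, 17.6 kcal/mol, is higher than that for the methoxy member, 15.7 kcal/mol.

And the C5-C2 distance at the transition state: does it go along with the barrier in this pair?

In this pair the lower barrier in electronic energy above the separated molecules at ωB97M-V/def2-TZVP//B3LYP-D3(BJ)/def2-SVP in the gas phase goes with the longer C5-C2 distance at the transition state.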